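Bonds to make and break, read off `C=C[N+:9](O)([O-:3])[C:1](N)=O>>C=C[N:9](O)[O:3][C:1](N)=O`: C1-O3 forms, N9-C1 breaks. The bonds that change in this step: a carbon-oxygen bond forms and a carbon-nitrogen bond breaks; the members of its class, steps that start from one molecule, drawn from a public data set and recomputed here, share this pattern. Membership goes by the changing bonds and by which of them share an atom, not by what else the molecule bears; the largest member has 10 non-hydrogen atoms.

Reactant and product are isomers. Reactant to begin with: N9 carries a positive formal charge and four substituents, namely a vinyl group bonded through its inner carbon, a hydroxyl group, O3 and C1. O3 is bonded to N9 alone and carries the negative formal charge, and the molecule is neutral overall. C1 is the carbon of a carbamoyl group: it has a doubly bonded oxygen, an amino group and N9 as its three neighbours. O3 and C1 are both bonded to N9 in the reactant. The carbamoyl group passes from N9 to the neighbouring O3. At the saddle point C1, O3 and N9 form a ring of three atoms. New in the product is the C1-O3 bond: O3 now bridges N9 and C1, and both formal charges are gone. N9 bears three substituents, the vinyl group, the hydroxyl group and O3, and C1 has O3 in the place of N9, next to its amino group and doubly bonded oxygen.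

Geometries from B3LYP-D3(BJ)/def2-SVP; on them electronic energies in the gas phase, barriers from the minimum at the reactant end of the path. From M06-2X/def2-TZVP to ωB97M-V/def2-TZVP this step's barrier goes from 15.2 kcal/mol to 15.4 kcal/mol: by +0.2 kcal/mol. The 145 steps of its class computed alike show -2.1 kcal/mol in the median for that change, eight of ten between -3.2 kcal/mol and +0.1 kcal/mol: this step lies over the upper end of that span. Here the allowance outweighs the class's median move, -2.1 kcal/mol; take the barrier at M06-2X/def2-TZVP of a next step computed alike and add the median of its class; the barrier at ωB97M-V/def2-TZVP should lie within 2.2 kcal/mol of that: the sum lay that near in eight of ten or more of the steps counted. Taken as it is, this step's barrier at M06-2X/def2-TZVP misses the one at ωB97M-V/def2-TZVP by 0.2 kcal/mol; once the median is added the distance is 2.3 kcal/mol (the sum: 13.1 kcal/mol): outside the allowance; for this one step adding the median widens the miss. This step belongs to the 145 steps counted.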